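The bonds to be made and broken can be read from the labelled drawing: `COc1ccc([N+:6]([BH3-:8])=[C:3](C)C)cc1>>COc1ccc([N:6]([BH2:8])[CH:3](C)C)cc1`.

The step drawn here, read from left to right, is a hydride shift from boron to carbon in the Lewis adduct of a borane and an imine. The step starts from the Lewis adduct of the borane and the imine, and the B-N bond stays; the saddle point and the path are computed here for that adduct alone, in the gas phase.

H8-C3 has to form and B8-H8 has to break, with H8 as the atom that passes from B8 to C3. In the reactant `[BH3-:8][N+:6](=[C:3](C)C)c1ccc(OC)cc1`, B8 carries three hydrogens, H8 among them, and a formal negative charge. Its neighbour N6 carries a formal positive charge and has three partners: B8, C3 and a carbon of a benzene ring. The ring bears a methoxy group para to N6. C3 is double-bonded to N6, holds two methyl groups and has no hydrogen of its own. In the product `[BH2:8][N:6](c1ccc(OC)cc1)[CH:3](C)C`, C3-N6 drops to a single bond. C3 now has four single bonds, one of them to the former H8. B8 is left with two hydrogens, and neither B8 nor N6 bears a formal charge.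

Barriers are heights above the reactant at its lowest located minimum; every structure stays as optimised in the gas phase; a solvent model changes the energy alone; all barriers rest on electronic energies from B3LYP-D3(BJ)/def2-SVP. The barrier of this step is 26.4 kcal/mol in the gas phase, 29.4 kcal/mol in a conductor-like polarizable continuum model of acetonitrile: a change of +3.0 kcal/mol. Taking the 108 counted steps of the class together, a median shift of +2.7 kcal/mol is found, and a span of +1.9 kcal/mol to +3.3 kcal/mol for eight of ten; this step is one of the counted; it lies within that span. If a further step of this class is in question, add 2.7 kcal/mol to its barrier in the gas phase to estimate the one in the conductor-like model of acetonitrile, in most cases within 0.8 kcal/mol, the span's greatest distance from the median; the margin is as wide as the shift scatters in the class and says nothing of a model's accuracy. Carried out on this step, the rule gives 26.4 kcal/mol plus 2.7 kcal/mol, that is 29.1 kcal/mol, and the calculation in the conductor-like model of acetonitrile has 29.4 kcal/mol; the gap, 0.3 kcal/mol, lies inside the margin; without the 2.7 kcal/mol of the rule the gap is 3.0 kcal/mol.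

How often such an estimate holds was counted on some computed cases of the class; for further cases it may hold less often.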